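At the reactant end of the path, before any bond has started to change, one molecule stands alone, and the reaction as drawn runs from it to two products: `CC(C)(C)OC(=O)[CH2:5][C:4](=O)[N:3]=[N+:7]=[N-:1]>>CC(C)(C)OC(=O)[CH2:5][N:3]=[C:4]=O.[N:7]#[N:1]`. The step drawn here, read from left to right, is a Curtius rearrangement.

The reactant is an acyl azide that also carries an ester. Its chain of three nitrogens begins at N3, which is bonded to the carbonyl carbon C4. The middle atom N7 bears the formal plus charge and the end atom N1 the formal minus charge. C4 holds a doubly bonded oxygen, N3 and C5. C5 is a methylene carbon with two hydrogens, and it also carries the ester group, whose carbonyl carbon is attached directly to C5 and whose singly bonded oxygen bears a tert-butyl group. None of the three nitrogens bears a hydrogen, and N3 has only C4 and N7 as neighbours.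

Setting the two sides against each other gives the changes. C5 starts out bonded to C4 and ends bonded to N3, so C5-C4 breaks and C5-N3 forms. N3 parts from the rest of the azide chain: N3-N7 breaks. The atoms N7 and N1 leave as dinitrogen, `[N:7]#[N:1]`, and N7-N1 rises to a triple bond. C4 stays bonded to N3 and to its oxygen, and C4-N3 rises to a double bond.

The organic product, `CC(C)(C)OC(=O)[CH2:5][N:3]=[C:4]=O`, is an isocyanate. In it N3 has C4 and C5 as its two neighbours, and C4 has N3 and the oxygen as its two neighbours, with a double bond to each. C5 has four neighbours on both sides of the reaction: the two hydrogens, the ester carbonyl carbon, and C4 on the left or N3 on the right. No bond of the ester group or of its tert-butyl group stands among those that change. Both products are drawn neutral, and the formal charges of the azide chain are absent on the right.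

Energies are electronic, at B3LYP-D3(BJ)/def2-SVP in the gas phase, counted from the minimum at the reactant end of the path; how far a bond has come means the share made of its change in Wiberg bond order between the path's two ends. The step has a barrier of 36.8 kcal/mol and a reaction energy of -48.4 kcal/mol. The saddle point has C5-N3 at 2.16 Å (bond order 0.18), C5-C4 at 1.61 Å (bond order 0.75) and N3-N7 at 1.83 Å (bond order 0.44). There the three forming and breaking bonds have come 36% of their way on the mean; in its class, 165 steps computed alike, the median is 35% and eight of ten lie between 33% and 36%: this step lies at the upper edge of that span, within a point of its end. These steps split at their median reaction energy, -47.7 kcal/mol: the more downhill half has its saddle points at a median of 35%, the other half at 35%: within a point of each other: in this class the two halves do not part; this step is of the more downhill half. Its class beside two others computed alike, in the order of their median reaction energies; each gives that median and the median of how far the bonds have come at the saddle points: this step's class, 165 steps: -47.7 kcal/mol, 35%; a transfer of two hydrogens from an amine borane to an imine, 36 steps: -19.1 kcal/mol, 38%; an ester pyrolysis (syn elimination of an acid from a carboxylic or carbonic ester), 54 steps: +9.6 kcal/mol, 53%. On a next step of this step's class allow for 2 points to either side of the class's median: eight of ten or more of its steps lie within that. On the same geometries the more reliable ωB97M-V/def2-TZVP gives this step a barrier of 28.4 kcal/mol and a reaction energy of -55.3 kcal/mol. At ωB97M-V/def2-TZVP the median reaction energy for this step's class would be about -56 kcal/mol in place of -47.7 kcal/mol.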